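A: The first thought came on one look at `[H]/N=[C:7](/C[NH:9]C)[C:2]#N>>[H]/N=[CH:7]/C[N:9](C)[C:2]#N`. The forecaster thought of a double transfer: the cyano group would walk from C7 to N9 while H9 would travel the other way.

B: What cost did that suggest?

A: The forecaster reasoned that a shift through such a tight ring would be costly. The migrating cyano carbon should sit roughly equidistant from its old and new partners, with the framework twisted away from its preferred angles.

B: Would the groups give any help?

A: Some, it expected. The forecaster argued that the cyano group would be a good migrating unit and that N9 would be a good acceptor for it. It still reasoned that a heavy group and a hydrogen moving at once over a short chain would set the price of the barrier.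

B: And the geometry it pictured?

A: The forecaster reasoned that C2 would be shared between two comparably strong partners, carbon and nitrogen. It expected a near thermoneutral step, so the cyano transfer should be roughly symmetric. C7-C2 and N9-C2 should both stand stretched, about equally, with the hydrogen about midway. It concluded that the transition state would be central.

B: What do the drawn structures fix beyond doubt?

A: In the reactant C7 carries the imine nitrogen and C2, and N9 carries the methyl group and H9. C7-C2 and N9-H9 break, while C7-H9 and N9-C2 form. The reacting atoms make a ring of four atoms at the transition state.

B: How high is the climb?

A: The convention comes first: energies are given in electronic energy at ωB97M-V/def2-TZVP//B3LYP-D3(BJ)/def2-SVP in the gas phase, unless something else is named, and a barrier is counted from the minimum at the reactant end of the path. With the saddle point and the minima on both sides kept as optimised at B3LYP-D3(BJ)/def2-SVP, the barrier in electronic energy above the minimum at the reactant end of the path in the gas phase comes to 94.1 kcal/mol at B3LYP-D3(BJ)/def2-SVP, 92.4 kcal/mol at M06-2X/def2-TZVP and 92.2 kcal/mol at ωB97M-V/def2-TZVP. The blind forecast of 48.0 kcal/mol for the barrier in electronic energy above the minimum at the reactant end of the path at ωB97M-V/def2-TZVP//B3LYP-D3(BJ)/def2-SVP in the gas phase was 44.2 kcal/mol too low. The step as a whole comes with a reaction energy of 4.0 kcal/mol in electronic energy between the minima at the two ends of the path at ωB97M-V/def2-TZVP//B3LYP-D3(BJ)/def2-SVP in the gas phase.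

B: Now the cyano carbon. Where does it stand?

A: The optimised structures have an N9-C2 distance of 1.34 Å at the product end of the path and an N9-C2 distance of 1.41 Å at the transition state. The forecast of 2.00 Å for N9-C2 was 0.59 Å too long. The old bond to C2 appears with a C7-C2 distance of 1.46 Å at the reactant end of the path and a C7-C2 distance of 2.73 Å at the transition state. The forecast of 2.05 Å for C7-C2 was 0.68 Å too short.

B: And H9?

A: The computed path has an N9-H9 distance of 1.02 Å at the reactant end of the path and an N9-H9 distance of 1.07 Å at the transition state. The saddle point also has a C7-H9 distance of 2.09 Å and a C7-H9 distance of 1.11 Å at the product end of the path. At the transition state H9 is still much nearer N9 than C7, not about midway as forecast.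

B: What is the state of the four bonds at the saddle point?

A: By bond order is meant the Wiberg bond order in the IAO basis, by charge the IAO charge, at B3LYP-D3(BJ)/def2-SVP. Here N9-C2 has made 83% of its change in bond order at the transition state, and C7-C2 has made 93% of its change in bond order. N9-H9 has made 23% of its change in bond order, and C7-H9 has made 12% of its change in bond order.

B: What motion carries the system across?

A: The saddle point has a single imaginary frequency of 398i cm-1. Of the stretching of the four forming and breaking bonds in the imaginary mode, C7-H9 makes up 75%.

B: And over all four bonds?

A: On average the four forming and breaking bonds stand at 53% of their change in bond order at the transition state. The path has a single stage. The blind forecast that the transition state would be central holds: the transition state is central.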